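Bonds to keep track of in `N#Cc1ccc([C:8]2=[C:6](Cl)[CH2:1][C:9](=[O:7])[CH2:5]2)cc1>>N#Cc1ccc([C:8]([C:6](Cl)=[CH2:1])=[CH2:5])cc1.[C-:9]#[O+:7]`: C1-C9, C5-C9, C1-C6, C8-C5, C9-O7 and C6-C8. As drawn, from left to right, this step is a cheletropic loss of carbon monoxide from a cyclic ketone to a diene.

The reactant `N#Cc1ccc([C:8]2=[C:6](Cl)[CH2:1][C:9](=[O:7])[CH2:5]2)cc1` is a five-membered carbocycle, and it's worth walking the ring once by label: C8, C6, C1, C9, C5, back to C8. C9 is the ketone carbon, with O7 double-bonded to it. Its two ring neighbours, C1 and C5, are methylene carbons, each bearing two hydrogens. C6 and C8 are joined by the ring's one carbon-carbon double bond. C6 bears a chlorine atom. C8 bears a benzene ring, and that ring carries a cyano group para to C8.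

Two bonds break, C1-C9 and C5-C9, and both are at the ketone carbon. C9 leaves with O7 as `[C-:9]#[O+:7]`, carbon monoxide. C9-O7, drawn double in the ketone, is drawn triple there, with a formal minus charge on C9 and a formal plus charge on O7. No bond on the list forms outright. The other changes are among the four remaining ring carbons. In the diene `[CH2:1]=[C:6](Cl)[C:8](=[CH2:5])c1ccc(C#N)cc1` the ring is gone: C1-C6 rises to a double bond, C8-C5 rises to a double bond, and C6-C8 drops to a single bond. C1 and C5 are now methylene ends, each bearing two hydrogens and one double bond. C6 keeps its chlorine, and C8 keeps the cyano-substituted benzene ring.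

Gas phase, electronic energies, barriers from the reactant at its lowest located minimum; the geometries come from B3LYP-D3(BJ)/def2-SVP. This step's barrier reads 58.3 kcal/mol at B3LYP/def2-SVP and 56.9 kcal/mol at B3LYP-D3(BJ)/def2-SVP, a move by -1.4 kcal/mol. Of its class 378 steps are computed alike: for them that move has a median of -1.1 kcal/mol, and eight of ten lie between -1.8 kcal/mol and -0.6 kcal/mol: this step lies inside that span. The barrier at B3LYP/def2-SVP with the class's median added came within 0.7 kcal/mol of the barrier at B3LYP-D3(BJ)/def2-SVP in eight of ten or more of these steps: allow for as much on a next step of the class. This step's own sum, 57.2 kcal/mol, misses its barrier at B3LYP-D3(BJ)/def2-SVP by 0.3 kcal/mol: within the allowance.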